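In `CCCC[N:1](C)C`, N1 carries a butyl group and two methyl groups, so all three of its substituents are alkyl groups. In `[CH3:7][F:6]`, C7 is a methyl carbon bearing three hydrogens and F6. The labelled reaction is `CCCC[N:1](C)C.[CH3:7][F:6]>>CCCC[N+:1](C)(C)[CH3:7].[F-:6]`. In it N1-C7 forms and C7-F6 breaks. On the right-hand side N1 bears a formal positive charge and has four carbon neighbours, and F6 stands alone as an anion. As drawn, from left to right, this step is a Menshutkin reaction (an amine with an alkyl halide).

The forecaster reasoned that three alkyl groups would make the nitrogen lone pair more available. It thought that a methyl carbon would give the incoming nitrogen free access. The forecaster judged that fluoride would be the poorest of the halide leaving groups. The forecaster reasoned that a strong carbon-fluorine bond and a reluctant fluoride would place the transition state late along the path. It argued that N1-C7 would change before C7-F6, since the nucleophile would have to build bonding to drive out the leaving group. The forecaster expected a single stage through a single transition state. The barrier should reflect a good amine nucleophile paired with a very poor leaving group.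

The path itself comes next. The level is B3LYP-D3(BJ)/ma-def2-SVP (with p functions on hydrogen) in a conductor-like polarizable continuum model of acetonitrile and the energies are given in electronic energy, unless something else is named; a barrier is counted from the complex of the two partners; the geometries were optimised in that medium too. By bond order is meant the Wiberg bond order in the IAO basis, by charge the IAO charge.

Where does the transition state lie? The transition state lies at 44% of the stretch of the path in which the bonds change. Around C7, at 44% of the stretch of the path in which the bonds change the electronic energy at B3LYP-D3(BJ)/ma-def2-SVP (with p functions on hydrogen) in a conductor-like polarizable continuum model of acetonitrile is 15.5 kcal/mol above the complex of the two partners, with N1-C7 at 2.06 Å (bond order 0.41), C7-F6 at 1.82 Å (0.43).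

Do N1-C7 and C7-F6 change together or one after the other? N1-C7 reaches half of its change at 51% of the stretch of the path in which the bonds change, and C7-F6 reaches half of its change at 44% of that stretch. The blind forecast that N1-C7 would change before C7-F6 along the path is one that the numbers lean against: they put C7-F6 ahead, though not by enough on every measure for a firm call. As for the position of the saddle point, the blind forecast that the transition state would be late does not hold: judged by how far the bond changes have come at the transition state, 46% on average (under 40% early, over 60% late), the transition state is central; the per cent of the stretch says where it lies on the way, which is another measure. The blind forecast that the path would run in one stage holds: the path has a single stage.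

Now the height of the climb. The calculation finds a barrier in electronic energy above the complex of the two partners at ωB97M-V/def2-TZVP//B3LYP-D3(BJ)/ma-def2-SVP (with p functions on hydrogen) in a conductor-like polarizable continuum model of acetonitrile that comes to 20.5 kcal/mol. Beside it stands a barrier in electronic energy above the complex of the two partners at B3LYP-D3(BJ)/ma-def2-SVP (with p functions on hydrogen) in a conductor-like polarizable continuum model of acetonitrile that comes to 15.5 kcal/mol. The blind forecast of 33.0 kcal/mol for the barrier in electronic energy above the complex of the two partners at B3LYP-D3(BJ)/ma-def2-SVP (with p functions on hydrogen) in a conductor-like polarizable continuum model of acetonitrile came out 17.5 kcal/mol too high.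

The next place to look is again at the two bonds on C7. At 77% of the stretch of the path in which the bonds change the electronic energy at B3LYP-D3(BJ)/ma-def2-SVP (with p functions on hydrogen) in a conductor-like polarizable continuum model of acetonitrile is 4.5 kcal/mol above the complex of the two partners, with N1-C7 at 1.74 Å (bond order 0.75), C7-F6 at 2.13 Å (0.13). The point at 77% of that stretch is not the path's end: its energy stands 18.7 kcal/mol above the minimum at the product end of the path. The calculation gives a -14.2 kcal/mol reaction energy in electronic energy between the minima at the two ends of the path at B3LYP-D3(BJ)/ma-def2-SVP (with p functions on hydrogen) in a conductor-like polarizable continuum model of acetonitrile.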